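`CC(=O)/[CH:3]=[N+:7](/C)[O-:8].C1COC([C:6]#[N:5])O1`

At the saddle point of this step the ring in which the bonds change has five atoms, C3, N7, O8, C6 and N5, and the reaction as drawn is `CC(=O)/[CH:3]=[N+:7](/C)[O-:8].C1COC([C:6]#[N:5])O1>>CC(=O)[C@@H:3]1[N:7](C)[O:8][C:6](C2OCCO2)=[N:5]1`. As drawn, from left to right, this step is a 1,3-dipolar cycloaddition of a nitrone to a cyano group. The left-hand molecule carries an acetyl group on C3, a double bond C3-N7, and both a methyl group and O8 on N7, with a formal positive charge on N7 and a formal negative charge on O8. The other molecule has a triple bond between C6 and N5, and C6 bears the dioxolane ring. Reading across the arrow, two bonds form, C3-N5 and O8-C6. C3-N7 drops to a single bond, N5-C6 drops to a double bond, and the product carries neither formal charge. At the saddle point the acetyl carbonyl group is s-trans to the reacting C3-N7 double bond.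

The saddle point and the minima on both sides were optimised at B3LYP-D3(BJ)/def2-SVP in the gas phase, and every other level here is a single point on those structures. What does each of those levels do to the barrier of this step? What does the dispersion term contribute? How high does the barrier stand at each level, and what energy separates the two sides? For this step, energies are given in electronic energy at B3LYP-D3(BJ)/def2-SVP in the gas phase and a barrier is counted from the separated molecules, unless something else is named.

One level here omits the dispersion term and keeps the rest of the geometry's own level. At B3LYP-D3(BJ)/def2-SVP, in electronic energy, the D3(BJ) dispersion term lowers the barrier, counted from the separated molecules, by 7.9 kcal/mol. A change of basis set leads to the next level. With B3LYP-D3(BJ)/def2-SVP as the reference, B3LYP-D3(BJ)/6-31G(d)//B3LYP-D3(BJ)/def2-SVP moves the barrier, counted from the separated molecules, by no more than 0.2 kcal/mol, in electronic energy in the gas phase: the two values count as about the same. Another functional on that basis set gives the level after it. With B3LYP-D3(BJ)/def2-SVP as the reference, M06-2X/6-31G(d)//B3LYP-D3(BJ)/def2-SVP moves the barrier, counted from the separated molecules, by no more than 0.2 kcal/mol, in electronic energy in the gas phase: the two values count as about the same. The last two levels share a further basis set. With B3LYP-D3(BJ)/def2-SVP as the reference, M06-2X/def2-TZVP//B3LYP-D3(BJ)/def2-SVP gives a barrier, counted from the separated molecules, that is 4.1 kcal/mol higher, in electronic energy in the gas phase. The final level carries yet another functional on that basis set. With B3LYP-D3(BJ)/def2-SVP as the reference, ωB97M-V/def2-TZVP//B3LYP-D3(BJ)/def2-SVP gives a barrier, counted from the separated molecules, that is 2.6 kcal/mol higher, in electronic energy in the gas phase.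

Now the barriers themselves, in the same order of levels. Level after level on the same structures (the saddle point and the minima on both sides, from B3LYP-D3(BJ)/def2-SVP), the barrier in electronic energy above the separated molecules in the gas phase reads 9.0 kcal/mol at B3LYP-D3(BJ)/def2-SVP, 16.9 kcal/mol at B3LYP/def2-SVP, 8.8 kcal/mol at B3LYP-D3(BJ)/6-31G(d), 8.8 kcal/mol at M06-2X/6-31G(d), 13.1 kcal/mol at M06-2X/def2-TZVP and 11.6 kcal/mol at ωB97M-V/def2-TZVP.

The energy of the whole step comes next, in that order of levels. The geometry's own level returns a reaction energy that comes to -25.8 kcal/mol between the separate, relaxed molecules of the two sides, in electronic energy at B3LYP-D3(BJ)/def2-SVP in the gas phase, and the level that omits the dispersion term returns a reaction energy that comes to -19.0 kcal/mol between the separate, relaxed molecules of the two sides, in electronic energy at B3LYP/def2-SVP//B3LYP-D3(BJ)/def2-SVP in the gas phase. The change of basis set gives a reaction energy that comes to -25.8 kcal/mol between the separate, relaxed molecules of the two sides, in electronic energy at B3LYP-D3(BJ)/6-31G(d)//B3LYP-D3(BJ)/def2-SVP in the gas phase, and the level after it gives a reaction energy that comes to -32.2 kcal/mol between the separate, relaxed molecules of the two sides, in electronic energy at M06-2X/6-31G(d)//B3LYP-D3(BJ)/def2-SVP in the gas phase. The last two levels give a reaction energy that comes to -26.4 kcal/mol between the separate, relaxed molecules of the two sides, in electronic energy at M06-2X/def2-TZVP//B3LYP-D3(BJ)/def2-SVP in the gas phase and a reaction energy that comes to -28.6 kcal/mol between the separate, relaxed molecules of the two sides, in electronic energy at ωB97M-V/def2-TZVP//B3LYP-D3(BJ)/def2-SVP in the gas phase.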